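Read as drawn, the diene `CO[C:6]1=[CH:9][CH:7]=[CH:3]C1` carries a methoxy group on C6, one end of its reacting system, and C3 stands at the other end. The aldehyde partner of the fluoro member is `O=CCF`, and the whole reaction is `CO[C:6]1=[CH:9][CH:7]=[CH:3]C1.FC[CH:4]=[O:2]>>CO[C@@:6]12C[C@@H:3]([CH:7]=[CH:9]1)[O:2][C@H:4]2CF`. The difluoromethyl member keeps that diene and takes the aldehyde `[O:2]=[CH:4]CC(F)F`. In both members the two bonds that form are C6-C4 and C3-O2, while C4-O2, C6-C9 and C3-C7 drop to single bonds and C9-C7 rises to a double bond.

The one change stands on the chain attached to C4, an atom that gains a bond. In the fluoro member the fluorine sits on the carbon next to C4. In the difluoromethyl member C4 bears a two-carbon arm with both fluorines on the second carbon from C4.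

The forecaster reasoned that anything pulling density from the carbonyl would lower the barrier. It argued that the extra bond would weaken the pull of the two outer fluorines, and that they would roughly match or fall a little short of the single fluorine next to C4. The forecaster thought that the longer arm would also be a burden in the endo arrangement. The forecaster concluded that the fluoro member would have the lower barrier, and it guessed a figure for the gap.

The level is ωB97M-V/def2-TZVP//B3LYP-D3(BJ)/def2-SVP in the gas phase, the energies are given in electronic energy and a barrier is counted from the separated molecules, unless something else is named. The blind forecast that the fluoro member would have the lower barrier holds: the barrier in electronic energy above the separated molecules at ωB97M-V/def2-TZVP//B3LYP-D3(BJ)/def2-SVP in the gas phase for the fluoro member, 19.1 kcal/mol, is lower than that for the difluoromethyl member, 20.9 kcal/mol. In the calculation, the barrier in electronic energy above the separated molecules at ωB97M-V/def2-TZVP//B3LYP-D3(BJ)/def2-SVP in the gas phase of the difluoromethyl member lies 1.8 kcal/mol above that of the fluoro member. Turning to the size of that gap: the blind forecast of 1.2 kcal/mol for the gap by which the fluoro member would lie below the other, both barriers taken in electronic energy above the separated molecules at ωB97M-V/def2-TZVP//B3LYP-D3(BJ)/def2-SVP in the gas phase, came out 0.6 kcal/mol too small, which counts as a hit.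

The transition states come next. The charges are IAO charges and the bond orders are of Wiberg's kind, in the IAO basis, at B3LYP-D3(BJ)/def2-SVP. The transition state is central in both members. The bond to ask about at C4 is C6-C4, and the optimised structures have lengths of 1.97 Å for C6-C4 and 1.99 Å for C3-O2 at the transition state of the fluoro member, beside lengths of 1.97 Å for C6-C4 and 2.06 Å for C3-O2 at the transition state of the difluoromethyl member. The two members are about the same in the C6-C4 distance, the charge on C6, the charge on C3 and the charge on O2, all at the transition state. Turning to the oxygen end, C3-O2 at the transition state of the fluoro member, 1.99 Å, is shorter than that bond at the transition state of the difluoromethyl member, 2.06 Å. On the carbonyl carbon itself, the charge on C4 at the transition state of the fluoro member, 0.10 e, is more negative than that at the transition state of the difluoromethyl member, 0.13 e.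

At the product end of the step, the reaction energy in electronic energy between the separate, relaxed molecules of the two sides at ωB97M-V/def2-TZVP//B3LYP-D3(BJ)/def2-SVP in the gas phase for the difluoromethyl member, -10.4 kcal/mol, is lower than that for the fluoro member, -8.8 kcal/mol. The same calculation finds that the barrier in electronic energy above the separated molecules at B3LYP-D3(BJ)/def2-SVP in the gas phase for the fluoro member, 14.1 kcal/mol, is lower than that for the difluoromethyl member, 17.5 kcal/mol.

Does the barrier go along with a distance at the transition state here?

In this pair the lower barrier in electronic energy above the separated molecules at ωB97M-V/def2-TZVP//B3LYP-D3(BJ)/def2-SVP in the gas phase goes with the shorter C3-O2 distance at the transition state.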